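What sits on the reacting atoms in `c1[n:6]cc(C(O)=O)c(c1NC(CC(C)(NC(=O)C(C)(C)C)C)=O)N.[CH2:1]([Br:9])c1ccc(F)cc1>>CC(C)(C(=O)NC(C)(C)CC(=O)Nc1c[n+:6]([CH2:1]c2ccc(F)cc2)cc(C(O)=O)c1N)C.[Br-:9]`? N6 is a ring nitrogen with no substituent of its own. Its two ring neighbours each carry a hydrogen. The next ring carbons carry the amide nitrogen on one side and the carboxylic acid group on the other, and the amino group stands on the ring carbon between those two. C1 is a methylene carbon that bears Br9 and the fluorophenyl ring. Between the two sides of the equation, N6-C1 forms and C1-Br9 breaks. In the products the ring nitrogen has a formal positive charge, and bromide stands apart as an anion.

As drawn, the step is an SN2 attack on an alkyl halide by the ring nitrogen of a pyridine-type heteroarene.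

How high is the barrier of this step? In which kind of energy, and counted from where? A number needs a convention, and here it is this: gas-phase electronic energy is meant, counted from the isolated molecules, except where stated. The neural network potential OrbMol v2 yielded energies and geometries.

The calculation gives the step a barrier of 19.8 kcal/mol above the separate molecules, in electronic energy. What do the vibrations contribute to that figure? The treatment of low modes after Grimme gives each vibration an entropy between that of a harmonic oscillator and that of a free rotor, the closer to the rotor the softer the vibration, while zero-point energy and enthalpy stay harmonic. On the scale of free energy (low modes after Grimme, 298 K, 1 atm), the barrier from the separated molecules is 16.1 kcal/mol higher than in electronic energy. In this treatment the step shows a barrier of 35.9 kcal/mol above the separated molecules, in free energy. The barrier comes from a single initial conformer.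

One thing remains to be asked of each of these figures: what is the zero? The two partners offer a second one beside the separate molecules, and the distance between the two has to be known. From the complex of the two partners the electronic barrier is 11.5 kcal/mol higher than from the separated molecules. The step then carries a barrier of 31.3 kcal/mol above the complex of the two partners, in electronic energy. The same saddle point also carries a barrier of 31.6 kcal/mol above the complex of the two partners, in free energy. The potential was fitted to ωB97M-V/def2-TZVPD.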